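`Clc1cccc([C@@:3]23[CH:9]=[CH:1][C@@H:4]([CH:2]=[CH:10]2)[CH2:8][CH2:5]3)c1`

Two bonds have to break, C3-C5 and C4-C8, in the step `Clc1cccc([C@@:3]23[CH:9]=[CH:1][C@@H:4]([CH:2]=[CH:10]2)[CH2:8][CH2:5]3)c1>>Clc1cccc(-[c:3]2[cH:9][cH:1][cH:4][cH:2][cH:10]2)c1.[CH2:8]=[CH2:5]`. No bond has to form between atoms that start apart, which is a pleasant thing to see on a drawing. C3 and C4 are the two bridgeheads, and C3 carries the chlorophenyl group. Three bridges run between them: C9-C1 and C2-C10 are drawn as double bonds, each within its own two-carbon bridge, and the third bridge is the saturated pair C8 and C5. Once C3-C5 and C4-C8 are gone, C8-C5 rises to a double bond and leaves as the alkene `C=C`. The six atoms C3, C9, C1, C4, C2 and C10 stay behind as the new benzene ring of `Clc1cccc(-c2ccccc2)c1`.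

As drawn, from left to right, this step is a retro-Diels-Alder loss of an alkene from a bicyclooctadiene to an arene.

The saddle point and the minima on both sides were optimised at B3LYP-D3(BJ)/def2-SVP, and every other level here is a single-point energy on those geometries. How high is the saddle point? How much does that figure depend on the level I read it at? And on which side of zero does the reaction energy land each time?

For everything that comes next, energies are given in electronic energy at B3LYP-D3(BJ)/def2-SVP in the gas phase, unless something else is named, and a barrier is counted from the reactant at its lowest located minimum. The calculation starts from a barrier of 26.5 kcal/mol in electronic energy above the reactant at its lowest located minimum at B3LYP-D3(BJ)/def2-SVP in the gas phase. A second level on the same basis set brings a barrier of 32.5 kcal/mol in electronic energy above the reactant at its lowest located minimum at PBE0-D3(BJ)/def2-SVP//B3LYP-D3(BJ)/def2-SVP in the gas phase. Of the two levels on the other basis set, one comes to a barrier of 30.7 kcal/mol in electronic energy above the reactant at its lowest located minimum at M06-2X/def2-TZVP//B3LYP-D3(BJ)/def2-SVP in the gas phase. The remaining one returns a barrier of 33.9 kcal/mol in electronic energy above the reactant at its lowest located minimum at ωB97M-V/def2-TZVP//B3LYP-D3(BJ)/def2-SVP in the gas phase.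

Now the finished molecules, the biaryl and the alkene set against the reactant. In the same order of levels, the calculation arrives at a reaction energy of -7.0 kcal/mol in electronic energy between the separate, relaxed molecules of the two sides at B3LYP-D3(BJ)/def2-SVP in the gas phase. The second level on that basis set carries a reaction energy of 3.1 kcal/mol in electronic energy between the separate, relaxed molecules of the two sides at PBE0-D3(BJ)/def2-SVP//B3LYP-D3(BJ)/def2-SVP in the gas phase. The next entry is a reaction energy of -5.2 kcal/mol in electronic energy between the separate, relaxed molecules of the two sides at M06-2X/def2-TZVP//B3LYP-D3(BJ)/def2-SVP in the gas phase. The series closes with a reaction energy of -1.7 kcal/mol in electronic energy between the separate, relaxed molecules of the two sides at ωB97M-V/def2-TZVP//B3LYP-D3(BJ)/def2-SVP in the gas phase.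

Back to the saddle point, and to the gap between each level and the one that found the geometries. Taking the levels as before, set against B3LYP-D3(BJ)/def2-SVP, PBE0-D3(BJ)/def2-SVP//B3LYP-D3(BJ)/def2-SVP raises the barrier, counted from the reactant at its lowest located minimum, by 5.9 kcal/mol, both in electronic energy in the gas phase. On the other basis set, set against B3LYP-D3(BJ)/def2-SVP, M06-2X/def2-TZVP//B3LYP-D3(BJ)/def2-SVP raises the barrier, counted from the reactant at its lowest located minimum, by 4.1 kcal/mol, both in electronic energy in the gas phase. For the remaining level, set against B3LYP-D3(BJ)/def2-SVP, ωB97M-V/def2-TZVP//B3LYP-D3(BJ)/def2-SVP raises the barrier, counted from the reactant at its lowest located minimum, by 7.3 kcal/mol, both in electronic energy in the gas phase.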